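In `CC(C)(C(F)(F)F)[C:8]#[CH:3].C[S:9][OH:1]>>CC(C)(C(F)(F)F)/[CH:8]=[CH:3]/[S@:9](C)=[O:1]` the bonds to be made are C8-H1 and C3-S9, and the bond to be broken is O1-H1. As drawn, from left to right, this step is a syn addition of a sulfenic acid to an alkyne over five centres, giving the vinyl sulfoxide.

Where does each atom end up? In the sulfenic acid `C[S:9][OH:1]`, H1 sits on O1, and S9 carries O1 and a methyl group. In the alkyne `[CH:3]#[C:8]C(C)(C)C(F)(F)F`, C3 is the terminal carbon, and C8 is the inner carbon, bonded to a quaternary carbon with two methyl groups and a trifluoromethyl group. As drawn, H1 ends on C8 and S9 ends on C3, with O1 still attached to S9. C8-C3 is drawn as a triple bond on the left and as a double bond on the right, and S9-O1 goes from a single bond to a double bond.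

Two things stay open: how high the barrier is at each level, and how far each level stands from the level of the geometry.

Where do the structures come from? The saddle point and the minima on both sides were optimised at B3LYP-D3(BJ)/def2-SVP in the gas phase. Every other level named here is a single point on those geometries.

How high is the barrier at the geometry's own level? Unless the sentence names something else, read every energy as electronic energy at B3LYP-D3(BJ)/def2-SVP in the gas phase and every barrier as measured from the separated molecules. For this step the calculation finds a 7.3 kcal/mol barrier in electronic energy above the separated molecules at B3LYP-D3(BJ)/def2-SVP in the gas phase.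

What do the other levels give on those structures? The functional's name stays and the basis set's name changes in the first single point, which yields a 9.1 kcal/mol barrier in electronic energy above the separated molecules at B3LYP-D3(BJ)/def2-TZVP//B3LYP-D3(BJ)/def2-SVP in the gas phase. A different functional on the basis set of the optimisation comes next, with an 11.7 kcal/mol barrier in electronic energy above the separated molecules at ωB97X-D/def2-SVP//B3LYP-D3(BJ)/def2-SVP in the gas phase. The remaining single point carries a different name for method and basis set alike, and it yields a 13.8 kcal/mol barrier in electronic energy above the separated molecules at B3LYP/6-31G(d)//B3LYP-D3(BJ)/def2-SVP in the gas phase.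

And the two ends of the step, the separate molecules on the left against the vinyl sulfoxide on the right? The levels keep their sequence here. The step opens with a reaction energy that comes to -27.0 kcal/mol in electronic energy between the separate, relaxed molecules of the two sides at B3LYP-D3(BJ)/def2-SVP in the gas phase. The first single point has a reaction energy that comes to -33.3 kcal/mol in electronic energy between the separate, relaxed molecules of the two sides at B3LYP-D3(BJ)/def2-TZVP//B3LYP-D3(BJ)/def2-SVP in the gas phase. Next stands a reaction energy that comes to -26.2 kcal/mol in electronic energy between the separate, relaxed molecules of the two sides at ωB97X-D/def2-SVP//B3LYP-D3(BJ)/def2-SVP in the gas phase. The sequence closes with a reaction energy that comes to -25.6 kcal/mol in electronic energy between the separate, relaxed molecules of the two sides at B3LYP/6-31G(d)//B3LYP-D3(BJ)/def2-SVP in the gas phase.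

How far does each single point stand from the geometry's own level in the barrier? The sequence of levels is the one used above. For the first of them, going from B3LYP-D3(BJ)/def2-SVP to B3LYP-D3(BJ)/def2-TZVP//B3LYP-D3(BJ)/def2-SVP, in electronic energy in the gas phase, raises the barrier, counted from the separated molecules, by 1.8 kcal/mol. For the second, going from B3LYP-D3(BJ)/def2-SVP to ωB97X-D/def2-SVP//B3LYP-D3(BJ)/def2-SVP, in electronic energy in the gas phase, raises the barrier, counted from the separated molecules, by 4.4 kcal/mol. For the third, going from B3LYP-D3(BJ)/def2-SVP to B3LYP/6-31G(d)//B3LYP-D3(BJ)/def2-SVP, in electronic energy in the gas phase, raises the barrier, counted from the separated molecules, by 6.5 kcal/mol.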